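Student: What becomes of this open chain with its three carbon-carbon double bonds when it closes on itself?

Tutor: Take the groups at the reacting atoms straight from the drawing: `FC(F)(F)/[CH:5]=[CH:1]/[CH:2]=[CH:7]/CCCC[CH:3]=[CH2:6]>>FC(F)(F)[C@@H:5]1[CH2:6][C@@H:3]2CCCC[C@@H:7]2[CH:2]=[CH:1]1`. As drawn, from left to right, this step is an intramolecular Diels-Alder reaction.

C5 carries the trifluoromethyl group and stands at one end of the diene, which runs through C1 and C2 to C7. Both double bonds of that diene are drawn trans. C7, at the other end, carries a chain of four methylene groups, and this chain ends at C3. C3 and C6 make up the third double bond, a terminal one, with C6 as its methylene end.

The molecule on the left is an open chain with no ring in it. The molecule on the right is a bicycle of two fused six-membered rings, and it has one carbon-carbon double bond.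

Two bonds form between the labelled atoms, C7-C3 and C5-C6. C3-C6, C5-C1 and C7-C2 each drop to a single bond, and C2-C1 rises to a double bond. The two rings share the new bond C7-C3, and the four methylene groups close the second ring. C5, C3 and C7 are stereocentres in the product, each with one hydrogen, and the trifluoromethyl group stands on C5.

Both reaction energies are differences between the reactant and the product, each at its lowest located minimum, product side less reactant side; a single level serves throughout, B3LYP-D3(BJ)/def2-SVP in the gas phase, for geometries and harmonic frequencies too; throughout this class one molecule becomes another; 298.15 K, every species an ideal gas at 1 atm. This step has an electronic reaction energy of -42.8 kcal/mol; in free energy it stands at -33.0 kcal/mol: a correction of +9.8 kcal/mol. The correction splits into +2.8 kcal/mol from zero-point energy and thermal enthalpy and +7.0 kcal/mol from the entropy term. Whatever the class, over 14,077 computed steps in which one molecule becomes another, the largest with 26 non-hydrogen atoms, the median of the corrections is 0.0 kcal/mol and four in five fall between -1.7 kcal/mol and +2.8 kcal/mol; a step of an unknown class can go by its electronic reaction energy alone, give or take 2.8 kcal/mol. Counting this class alone, 360 steps give a median correction of +7.5 kcal/mol, four in five between +6.3 kcal/mol and +9.1 kcal/mol; this step lies over that range. The finer rule puts the reaction energy in free energy of a further step of the class at its electronic reaction energy plus 7.5 kcal/mol, margin 1.6 kcal/mol, as far as that range reaches from the median; such a margin covers the correction alone and says nothing of how accurate either reaction energy is. Here the rule by the count of molecules leaves -42.8 kcal/mol as it stands, and the calculation gives -33.0 kcal/mol: a gap of 9.8 kcal/mol, outside that rule's margin of 2.8 kcal/mol. The class's rule on this step: -42.8 kcal/mol plus 7.5 kcal/mol gives -35.3 kcal/mol, 2.3 kcal/mol from the computed -33.0 kcal/mol, outside the class's margin of 1.6 kcal/mol; the nearer estimate is the class's.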